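`C[N+:3](=[CH2:2])[N-:7]C(=O)C(F)(F)F.FC(F)(F)C[C:6]#[CH:4]`

Two bonds have to be made here, C2-C6 and N7-C4, and you can see both in the reaction as drawn: `C[N+:3](=[CH2:2])[N-:7]C(=O)C(F)(F)F.FC(F)(F)C[C:6]#[CH:4]>>C[N:3]1[CH2:2][C:6](CC(F)(F)F)=[CH:4][N:7]1C(=O)C(F)(F)F`. Take the left-hand molecule, `C[N+:3](=[CH2:2])[N-:7]C(=O)C(F)(F)F`. N3 bears a formal positive charge and a methyl group, N7 bears a formal negative charge and the trifluoroacetyl group, and C2 is the methylene end of the double bond to N3. Its partner is the alkyne `FC(F)(F)C[C:6]#[CH:4]`, with C4 at the terminal position and C6 carrying the side chain. What happens to them? C2 joins C6, N7 joins C4, C2-N3 drops to a single bond, and the triple bond C6-C4 ends up double. Count the atoms of the ring in the product `CN1CC(CC(F)(F)F)=CN1C(=O)C(F)(F)F` and you reach five.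

Now keep the left-hand molecule as it is and swap the alkyne for `FC(F)(F)OC[C:6]#[CH:4]`. What has changed? One oxygen atom now stands between the methylene and the trifluoromethyl group of the side chain, and that gives you the trifluoromethoxy member beside the trifluoromethyl member. Where does it sit? C6 gains a bond, the methylene stands next to C6, and the oxygen stands one atom beyond that methylene.

That leaves you three questions. What happens to the barrier? What happens at the transition state, bond by bond? And where does the step end?

Start with the barrier. Energies are given in electronic energy at ωB97M-V/def2-TZVP//B3LYP-D3(BJ)/def2-SVP in the gas phase and a barrier is counted from the separated molecules, unless something else is named. For this pair, from the trifluoromethyl member to the trifluoromethoxy member the barrier in electronic energy above the separated molecules at ωB97M-V/def2-TZVP//B3LYP-D3(BJ)/def2-SVP in the gas phase goes down by 2.9 kcal/mol, from 12.5 kcal/mol to 9.6 kcal/mol.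

Now put the two transition states next to each other. By bond order is meant the Wiberg bond order in the IAO basis, by charge the IAO charge, at B3LYP-D3(BJ)/def2-SVP. The group was changed on the side chain of C6. The bond to ask about next is C2-C6, and then N7-C4. How far has each come in the two members, and what charge sits on C2, N7, C6 and C4? The two members are about the same in the share of its change in bond order that C2-C6 has made, the share of its change in bond order that N7-C4 has made, the charge on C2, the charge on N7, the charge on C6 and the charge on C4, all at the transition state.

Now take the trifluoromethoxy member alone: which of its two new bonds has come further? At the transition state of the trifluoromethoxy member, C2-C6 and N7-C4 are about equally far along. And where on the path do you find these saddle points? The transition state is early in both members.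

Where does the step end, then? Look at the two products, each with its new ring, and set them against their separated starting molecules. The reaction energy in electronic energy between the separate, relaxed molecules of the two sides at ωB97M-V/def2-TZVP//B3LYP-D3(BJ)/def2-SVP in the gas phase for the trifluoromethoxy member, -61.6 kcal/mol, is lower than that for the trifluoromethyl member, -59.6 kcal/mol.

Finally, you can take the energies from the calculation that supplied the geometries and look at the pair of barriers once more. The barrier in electronic energy above the separated molecules at B3LYP-D3(BJ)/def2-SVP in the gas phase for the trifluoromethoxy member, 2.9 kcal/mol, is lower than that for the trifluoromethyl member, 5.6 kcal/mol.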